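As drawn, the reactant `C[C:8](=O)[C@@:2](N)(O)/[N:6]=[NH+:7]\[NH-:1]` carries four different neighbours on its quaternary carbon C2: an amino group, a hydroxyl group, the acetyl carbon C8 and the nitrogen N6. From N6 a chain of three nitrogens runs through N7, which bears the formal positive charge, to the terminal N1, which bears the formal negative charge. In the product `C[C:8](=O)[NH:1][NH:7]/[N:6]=[C:2](\N)O` the acetyl group sits on N1. The bond N1-C8 forms and the bond C2-C8 breaks. The bond C2-N6 rises to a double bond, and the bond N6-N7 drops to a single bond. The reacting atoms C8, C2, N6, N7 and N1 close a ring of five atoms at the saddle point.

From the structures alone, the forecaster reasoned that both ends of the migration would be assisted. The anionic nitrogen was thought to be a strong nucleophile toward the carbonyl carbon. The forecaster argued that the carbonyl oxygen could take up the incoming charge. It reasoned that the heteroatom substituents would let the quaternary carbon release the acetyl group, and that the freed electrons would pass into the chain and quench the cationic nitrogen. A step that cancels both formal charges should therefore cost little, in the forecaster's view. The forecaster pictured the nitrogen attack as the driving event, so the new bond should be further developed than the old one is undone.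

The optimised saddle point has 1.79 Å for N1-C8 and 2.01 Å for C2-C8 at the transition state. On the forming bond, the forecast of 1.85 Å for N1-C8 was 0.06 Å too long, which counts as a hit. The forecast of 2.05 Å for C2-C8 was 0.04 Å too long, which counts as a hit. How far has each bond come at these distances? For this question, the bond orders are of Wiberg's kind, in the IAO basis and the charges are IAO charges, at B3LYP-D3(BJ)/def2-SVP. By that measure N1-C8 has made 51% of its change in bond order at the transition state, and C2-C8 has made 52% of its change in bond order. As to its place along the path, the transition state is central. Regarding the two bonds set against each other, the blind forecast that N1-C8 would be further along than C2-C8 at the transition state stays open: the calculation does not settle it.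

There remains the height of the climb. A word on convention: unless something else is named, an energy here is an electronic energy at ωB97M-V/def2-TZVP on geometries from B3LYP-D3(BJ)/def2-SVP in the gas phase, and a barrier is counted from the minimum at the reactant end of the path. The calculation finds a barrier in electronic energy above the minimum at the reactant end of the path at ωB97M-V/def2-TZVP//B3LYP-D3(BJ)/def2-SVP in the gas phase that comes to 30.2 kcal/mol. For this quantity, the blind forecast of 14.0 kcal/mol for the barrier in electronic energy above the minimum at the reactant end of the path at ωB97M-V/def2-TZVP//B3LYP-D3(BJ)/def2-SVP in the gas phase was 16.2 kcal/mol too low. The step ends with a reaction energy in electronic energy between the minima at the two ends of the path at ωB97M-V/def2-TZVP//B3LYP-D3(BJ)/def2-SVP in the gas phase that comes to -30.5 kcal/mol.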